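`C[C:1]#[N+:4][CH-:9]/[C:8](C)=[C:6](/c1ccc(Cl)cc1)[CH3:10]`

Take H10-C1, the bond to be made, and H10-C10, the bond to be broken, in `C[C:1]#[N+:4][CH-:9]/[C:8](C)=[C:6](/c1ccc(Cl)cc1)[CH3:10]>>C/[CH:1]=[N:4]/[CH:9]=[C:8](/C)[C:6](c1ccc(Cl)cc1)=[CH2:10]`. The step drawn here, read from left to right, is a [1,6] shift of hydrogen from a methyl group, cis to the dipole on the far carbon of the vinyl group, to the nitrile carbon of a C-vinyl nitrile ylide, giving a 2-azatriene. What is the reactant? You are looking at a nitrile ylide: C1 bears a methyl group and a triple bond to N4, N4 carries the formal positive charge, and C9, bonded to N4, carries the formal negative charge and one hydrogen. C9 is bonded to C8, which bears a methyl group and a double bond to C6. And C6? It bears a chlorophenyl group, with the chlorine para to C6, and the methyl carbon C10, whose three hydrogens include H10. Where do you find the two ends of the shift? C10 and C1 stand at opposite ends of the chain C10, C6, C8, C9, N4, C1. Which other bonds change in the drawing? C10-C6 rises to a double bond, C6-C8 drops to a single bond, and C8-C9 rises to a double bond. In the product, N4 and C9 carry no formal charge, C1 bears the former H10 beside its methyl group and is double-bonded to N4, and C10 is a methylene end with two hydrogens. In the steps of this class one molecule passes through the saddle point; either barrier is a height above the reactant at its lowest located minimum; energies, harmonic frequencies and geometries are from B3LYP-D3(BJ)/def2-SVP, gas phase. At absolute zero the vibrations still hold energy, the zero-point energy; its change up to the saddle point corrects the electronic barrier. The electronic barrier of this step, 11.3 kcal/mol, becomes 9.2 kcal/mol with zero-point energy: the correction amounts to -2.1 kcal/mol. 166 steps of the class are counted: their median correction is -2.2 kcal/mol, and four of five run from -2.5 kcal/mol to -2.0 kcal/mol; this step's correction lies inside that range. Taking 2.2 kcal/mol off the electronic barrier of each of these steps gave the one with zero-point energy to within 0.3 kcal/mol in at least four cases in five: the margin to keep. On this step the rule predicts 9.1 kcal/mol, the calculation finds 9.2 kcal/mol, 0.1 kcal/mol away, inside the margin.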